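`CN1[CH2:5][CH:6]=[C:4](c2ccc(Cl)cc2)[CH2:3]1`

Let us read the drawing first. The ring has five members: a nitrogen with a methyl group on it, the methylene carbons C3 and C5 on either side of that nitrogen, and C4 and C6 joined by the ring double bond. C3 carries H3 and C5 carries H5. C3 sits next to C4, and C4 bears the chlorophenyl group; C5 sits next to C6, which bears a hydrogen. So the two reacting carbons share the same nitrogen as a neighbour and differ in the alkene carbon on their other side. Walking round the ring, we find C3 and C5 linked through the nitrogen one way and through C4 and C6 the other way.

Here is the step on the board: `CN1[CH2:5][CH:6]=[C:4](c2ccc(Cl)cc2)[CH2:3]1>>Cn1[cH:5][cH:6][c:4](-c2ccc(Cl)cc2)[cH:3]1.[H][H]`. As drawn, from left to right, this step is a loss of dihydrogen from a five-membered ring (a 1,4-elimination across the ring).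

Reading the two sides against each other, we see that H5-H3 forms, H5-C5 breaks and C3-H3 breaks. Inside the ring, C5-C6 rises to a double bond, C4-C3 rises to a double bond, and C6-C4 drops to a single bond. The methyl group on the nitrogen and the chlorophenyl group on C4 stay where they are, and the ring keeps its five members.

What would one say from these structures alone, with no calculation at hand? The forecaster reasoned that losing one hydrogen atom at a time would cost a carbon-hydrogen homolysis with nothing to pay for it. No intermediate should appear on the way. A single cyclic transition state should carry the whole change, with H5-H3 partly formed and both bonds to carbon partly broken. The forecaster judged the two breaking bonds nearly equivalent. Both carbons were expected to feel the same nitrogen, and the chlorophenyl group was thought to act on each about equally. The two bonds to carbon should therefore stretch in step, and H5-H3 should form along with them. The transition state would then stand near the middle of the path. The forecaster argued that the barrier would be set by bringing two hydrogens within bonding distance in a cyclic geometry.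

Now we turn to the calculation and walk the path from the reactant end. Unless something else is named, an energy here is an electronic energy at B3LYP-D3(BJ)/def2-SVP in the gas phase, and a barrier is counted from the minimum at the reactant end of the path. The bond orders are of Wiberg's kind, in the IAO basis.

We have three things to watch at each stop: the distance between H5 and H3, and the two bonds that tie those hydrogens to C5 and C3. Our first stop lies on the climb, and we read those three bonds and the energy there. 26% into the stretch of the path in which the bonds change, the electronic energy at B3LYP-D3(BJ)/def2-SVP in the gas phase stands at 42.8 kcal/mol above the minimum at the reactant end of the path; H5-H3 is 1.28 Å long (bond order 0.24), H5-C5 is 1.42 Å long (0.62), C3-H3 is 1.39 Å long (0.64).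

From this stop we go on to the top of the path. How high is it? The calculation finds a 45.8 kcal/mol barrier in electronic energy above the minimum at the reactant end of the path at B3LYP-D3(BJ)/def2-SVP in the gas phase. Beside it stands a 47.9 kcal/mol barrier in electronic energy above the minimum at the reactant end of the path at ωB97M-V/def2-TZVP//B3LYP-D3(BJ)/def2-SVP in the gas phase. The blind forecast of 42.0 kcal/mol for the barrier in electronic energy above the minimum at the reactant end of the path at B3LYP-D3(BJ)/def2-SVP in the gas phase came out 3.8 kcal/mol too low.

Where on the path does that top lie? The transition state comes at 36% of the stretch of the path in which the bonds change. As to the place of the saddle point, the blind forecast that the transition state would be central holds: judged by how far the bond changes have come, the transition state is central. And how many stages does the path have? The forecast that the path would run in one stage holds: the path has a single stage.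

Now the two hydrogens themselves, and the bonds around them. Do the bonds change together or one after the other? We mark each bond on the board in turn: H5-C5 reaches half of its change at 36% of the stretch of the path in which the bonds change; C3-H3 reaches half of its change at 37% of that stretch; H5-H3 reaches half of its change at 41% of that stretch. At the saddle point we set the two bonds to carbon side by side: H5-C5 and C3-H3 are about equally far along at the transition state. Next we pair the bonds off. Along the path H5-C5 and C3-H3 change together. Along the path H5-C5 and H5-H3 change together. The blind forecast that the two bonds would change together along the path holds: along the path C3-H3 and H5-H3 change together.

We go over the top now and look at the same three bonds on the far side, at the last stop we have on this stretch. 99% into the stretch of the path in which the bonds change, the electronic energy at B3LYP-D3(BJ)/def2-SVP in the gas phase stands at 14.6 kcal/mol above the minimum at the reactant end of the path; H5-H3 is 0.77 Å long (bond order 0.93), H5-C5 is 2.16 Å long (0.04), C3-H3 is 2.13 Å long (0.05). The point at 99% of that stretch is not the path's end: its energy stands 11.4 kcal/mol above the minimum at the product end of the path. The step carries a reaction energy of 3.2 kcal/mol in electronic energy between the minima at the two ends of the path at B3LYP-D3(BJ)/def2-SVP in the gas phase.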